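What happens to this anion when it loses bromide, and how do its bonds share out the work?

Begin at the reactant end of the path, with the anion as drawn, and read the whole change from the structures: `CC(=O)OC[CH2:9][C:5](=[O:7])[N-:8][Br:2]>>CC(=O)OC[CH2:9][N:8]=[C:5]=[O:7].[Br-:2]`.

As drawn, from left to right, this step is a Hofmann rearrangement of an N-haloamide anion to an isocyanate and a halide ion.

Take the left-hand side atom by atom. In `CC(=O)OC[CH2:9][C:5](=[O:7])[N-:8][Br:2]`, C5 is a carbonyl carbon, double-bonded to O7. It has two further neighbours: the methylene carbon C9 and the nitrogen N8. N8 bears the negative charge and also holds the bromine Br2. Beyond C9 the chain runs through a second methylene group to the ester group, which is drawn alike on both sides, and no changing bond touches it.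

Now the right-hand side. In `CC(=O)OC[CH2:9][N:8]=[C:5]=[O:7]`, C9 is bound to N8, N8 to C5 by a double bond, and C5 to O7 by a double bond. Beside it stands the free bromide ion, `[Br-]`.

So the drawing asks for one new bond and two broken ones: C9-N8 forms, C9-C5 breaks, N8-Br2 breaks. C5-N8 rises to a double bond. C9 exchanges C5 for N8 as its partner, and N8 exchanges Br2 for C9. C5 keeps both N8 and O7 as neighbours.

To follow this along the path, we need to fix our terms. What follows is electronic energy at B3LYP-D3(BJ)/ma-def2-SVP (with p functions on hydrogen) in a conductor-like polarizable continuum model of water wherever nothing else is named, with each barrier counted from the minimum at the reactant end of the path; the geometries were optimised in that medium too. By bond order is meant the Wiberg bond order in the IAO basis, by charge the IAO charge.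

Look at the gap between C9 and N8, and at the bonds that C5 and Br2 make to these two atoms: at 3% of the stretch of the path in which the bonds change the electronic energy at B3LYP-D3(BJ)/ma-def2-SVP (with p functions on hydrogen) in a conductor-like polarizable continuum model of water is 6.4 kcal/mol above the minimum at the reactant end of the path, with C9-N8 at 2.33 Å (bond order 0.04), C9-C5 at 1.57 Å (0.88), N8-Br2 at 2.17 Å (0.82).

Where does the transition state lie? The transition state lies at 43% of the stretch of the path in which the bonds change. The calculation gives a barrier of 17.7 kcal/mol in electronic energy above the minimum at the reactant end of the path at B3LYP-D3(BJ)/ma-def2-SVP (with p functions on hydrogen) in a conductor-like polarizable continuum model of water. Right beside it stands a barrier of 20.3 kcal/mol in electronic energy above the minimum at the reactant end of the path at ωB97M-V/def2-TZVP//B3LYP-D3(BJ)/ma-def2-SVP (with p functions on hydrogen) in a conductor-like polarizable continuum model of water.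

How far have the three bonds come at that saddle point? The three forming and breaking bonds have made 46% of their change in bond order at the transition state, on average: by that measure (under 40% early, over 60% late) it is central; where it lies on the way, in per cent of the stretch, is another measure.

Do the bonds change together or one after the other? Along the path C9-N8 lags behind N8-Br2. Bond by bond, N8-Br2 reaches half of its change at 35% of the stretch of the path in which the bonds change; C9-C5 reaches half of its change at 48% of that stretch; C9-N8 reaches half of its change at 57% of that stretch. The path runs in one stage.

Return now to C9, and to its distances from N8 and C5, with Br2 alongside: at 99% of the stretch of the path in which the bonds change the electronic energy at B3LYP-D3(BJ)/ma-def2-SVP (with p functions on hydrogen) in a conductor-like polarizable continuum model of water is 21.7 kcal/mol below the minimum at the reactant end of the path, with C9-N8 at 1.51 Å (bond order 0.89), C9-C5 at 2.14 Å (0.05), N8-Br2 at 3.16 Å (0.01).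

At 99% of that stretch the path is not yet at its end: the energy there lies 21.5 kcal/mol above the minimum at the product end of the path. The step as a whole has a reaction energy of -43.2 kcal/mol in electronic energy between the minima at the two ends of the path at B3LYP-D3(BJ)/ma-def2-SVP (with p functions on hydrogen) in a conductor-like polarizable continuum model of water.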